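Start at the reactant end of the path, before any bond has started to change: `C[c:10]1[n:7][n:9][cH:5][n:11][n:1]1.CN(C)[CH:2]=[CH2:3]>>CN(C)[C@H:2]1[C@:10]2(C)[N:7]=[N:9][C@@H:5]([N:11]=[N:1]2)[CH2:3]1`.

As drawn, from left to right, this step is a Diels-Alder reaction of an azine with an alkene.

Notes on the azine on the left. It is a six-membered ring of four nitrogens and two carbons, and it carries one substituent, a methyl group. C10 bears that methyl group and has N1 and N7 as its ring neighbours. The other ring carbon, C5, bears only a hydrogen and has N9 and N11 as its ring neighbours. N7 is bonded to N9, and N1 is bonded to N11, so C10 and C5 are linked by two routes of two nitrogens each.

The alkene on the right of the plus sign has a dimethylamino group on one end. C2 bears that group and one hydrogen. C3 is the methylene end and carries two hydrogens.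

Now the bonds. Two bonds form: C10-C2 and C5-C3. So the ring carbon with the methyl group gets joined to the alkene carbon with the dimethylamino group, and the ring carbon with the hydrogen gets joined to the methylene end. No bond breaks in this step: every pair of atoms joined on the left is still joined on the right. The other changes are changes of bond order. C2-C3 drops to a single bond. C10-N1, C10-N7, N9-C5 and N11-C5 each drop to a single bond. N1-N11 rises to a double bond, and N7-N9 rises to a double bond.

Two molecules have become one, and the product is bicyclic. C10 and C5 are its bridgeheads, and three bridges of two atoms each run between them: N7-N9, N1-N11 and C2-C3. C10 now carries the methyl group, N1, N7 and C2. C5 carries its hydrogen, N9, N11 and C3. C2 keeps the dimethylamino group and its hydrogen and stands next to C10, so the methyl group and the dimethylamino group end up on neighbouring carbons. C3 is still a methylene, now between C2 and C5. The product is drawn with defined stereocentres at C2, C5 and C10.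

How far a bond has come means the share that it has made of its change in Wiberg bond order between the path's two ends; energies are electronic, at B3LYP-D3(BJ)/def2-SVP, in the gas phase, counted from the complex of the two partners.

This step's barrier is 12.4 kcal/mol and its reaction energy -6.5 kcal/mol.

The saddle point has C10-C2 at 2.69 Å (bond order 0.12) and C5-C3 at 1.89 Å (bond order 0.55).

35%: so far, on the mean, the two forming bonds have come at the saddle point; over 210 steps of the class, computed alike, the median is 42%, and the middle eight tenths run from 39% to 44%: this step lies under the lower end of that span.

Cut in two at their median reaction energy, -7.0 kcal/mol, these steps part so: the more downhill half has its saddle points at a median of 41%, the other half at 43%: in this class the bonds have come less far at the saddle points of the more downhill steps; this step is of the less downhill half.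

Taken class by class, 87 classes computed alike: the classes' saddle points lie at a median of 27% in the third with the most downhill median reaction energies (-107.9 kcal/mol to -31.5 kcal/mol), 39% in the middle third, 51% in the third at the uphill end (-9.5 kcal/mol to +39.7 kcal/mol); this step's class, at -7.0 kcal/mol, belongs to the last third; for related steps textbooks know this direction, the more downhill the earlier the saddle point, as the Hammond postulate.

On a next step of this step's class allow for 3 points to either side of the class's median: eight of ten or more of its steps lie within that; less far the more downhill that next step is. For steps of this kind the more reliable ωB97M-V/def2-TZVP puts the reaction energy about 6 kcal/mol lower than B3LYP-D3(BJ)/def2-SVP does, which would make it about -12 kcal/mol for this step. ωB97M-V/def2-TZVP also gives this step a barrier of 16.7 kcal/mol, though it may overshoot there. At ωB97M-V/def2-TZVP the median reaction energy for this step's class would be about -13 kcal/mol in place of -7.0 kcal/mol.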